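Which groups sit on or next to the reacting atoms in `COC[C:6]#[N+:10][CH-:5][C:3]1=[C:1]([CH3:4])CCCC1>>COC/[CH:6]=[N:10]/[CH:5]=[C:3]1/CCCC[C:1]1=[CH2:4]`? C4 is the carbon of a methyl group on the ring carbon C1. C6 carries a methoxymethyl group and a triple bond to N10, which bears the formal positive charge. C5, with one hydrogen and the formal negative charge, links N10 to C3.

As drawn, from left to right, this step is a [1,6] shift of hydrogen from a methyl group, cis to the dipole on the far carbon of the vinyl group, to the nitrile carbon of a C-vinyl nitrile ylide, giving a 2-azatriene.

What does the reactant hold besides these groups? It has a six-membered carbon ring with four methylene groups and one double bond. That double bond joins C1 and C3, and the ylide chain stands on C3.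

Which bonds are new on the product side, and which are gone? H4-C6 is the new bond and H4-C4 is gone, as H4 passes from C4 to C6. C4-C1 rises to a double bond, C3-C5 rises to a double bond, and C1-C3 drops to a single bond.

What is the product as drawn? It is an uncharged molecule in which C4 is a methylene end on C1. C5 is joined to N10 by a single bond, and N10 is joined to C6 by a double bond. C6 now bears one hydrogen beside its methoxymethyl group.

The two levels differ in how the energy is computed, not in the structures: the geometries are those of B3LYP-D3(BJ)/def2-SVP; the comparison is of electronic energies in the gas phase; by reaction energy is meant the difference between the reactant and the product, each at its lowest located minimum.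

At B3LYP-D3(BJ)/def2-SVP this step's reaction energy is -17.4 kcal/mol; at ωB97M-V/def2-TZVP it is -22.5 kcal/mol; the shift is -5.1 kcal/mol.

Over 166 counted steps of this class, shifts run from -5.5 kcal/mol to -2.6 kcal/mol in eight cases of ten, with a median of -4.0 kcal/mol; this step is among those counted and lies inside that span.

As to a further step of the class, the reaction energy at ωB97M-V/def2-TZVP is estimated as the one at B3LYP-D3(BJ)/def2-SVP less 4.0 kcal/mol, usually to within 1.5 kcal/mol (how far that span reaches from its median); such a margin covers the move from one level to the other and says nothing of the error left at the second.

On this step: -17.4 kcal/mol less 4.0 kcal/mol gives -21.4 kcal/mol, where ωB97M-V/def2-TZVP gives -22.5 kcal/mol; the difference, 1.1 kcal/mol, is inside the margin; without the median shift the two values lie 5.1 kcal/mol apart.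

How often such an estimate holds was counted on some computed cases of the class; for further cases it may hold less often.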